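How high is the barrier when this amide turns about its bond to the ring? Start with the drawing: `[N:1]1([C:5]([CH2:6][C:7](F)(F)F)=[O:3])[CH2:2]C[C@@H]([C@@H](N(C)c2c3cc[nH]c3ncn2)[CH2:4]1)C`. N1 sits in a piperidine ring between C2 and C4, and it carries the acyl group, where C5 bears O3 and C6, and C6 leads to the trifluoromethyl carbon C7. The step is a rotation around the carbon-nitrogen bond in a tertiary amide. The moving part is C5-N1, with the ring at one end and the acyl chain at the other. The source of both geometries and energies is a neural network potential named OrbMol v2.

A blind forecast came first; its author saw the drawing, the kind of step and a note on the starting form, and no number. The forecaster reasoned that the nitrogen lone pair was shared into the carbonyl across C5-N1, that turning the bond broke this sharing, and that the nitrogen pyramidalised at the saddle. For an isolated dialkyl amide, with nothing around it to support a polarised ground form, the forecaster judged the barrier moderate. The trifluoromethyl group made the carbonyl carbon hungrier for the lone pair, which seemed to push the barrier up a little, although the methylene C6 diluted the pull. The piperidine ring tied C2 and C4 back, and the forecaster thought twisting relieved some strain between ring and acyl chain, which pulled the barrier down slightly. With C4 beside the ring carbon bearing the amino-heteroaryl group, the rotamers seemed to differ only modestly, and the start, with C4 on the oxygen side, looked the slightly better or an equal minimum. The forecaster then committed to a figure for the barrier and to a C5-N1 bond stretched at the saddle toward a single bond to a pyramidal amine nitrogen.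

Gas-phase electronic energy is meant, measured from the starting minimum. The computation returns a barrier of 16.0 kcal/mol. A single starting conformer stands behind the barrier. The guess of 16.0 kcal/mol for the barrier met the computed value. The end lies at 0.8 kcal/mol against the start, which counts as level. The side of O3 is held by C4 in the first minimum and by C2 in the second minimum. C5-N1 is 1.36 Å in the first minimum, 1.44 Å at the saddle and 1.36 Å in the second minimum. The forecast of 1.45 Å for the axis at the transition state proved 0.01 Å too long. C5-O3 comes to 1.20 Å at the transition state, against 1.22 Å in the first minimum and 1.22 Å in the second minimum. The total of the bond angles around N1 moves from 360° through about 330° at the transition state to 357°. Only one of the two paths over the top was computed. In the first minimum the torsion angle O3-C5-N1-C2 is about 180°, at the transition state 62°, in the second minimum about 5°. The torsion O3-C5-N1-C4 runs from about 0° through -60° in the transition structure to about 165°. At the saddle point both groups on N1 lean toward O3, one on each face of the carbonyl plane. C5-C6 turns as well on the way. In the first minimum the dihedral angle N1-C5-C6-C7 is about 85°, at the saddle point 179°, in the second minimum about -75°. OrbMol v2 imitates ωB97M-V with def2-TZVPD.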